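In `COC(=O)c1ccc([C:2]#[CH:3])cc1.C[S:4][OH:9]>>COC(=O)c1ccc([C:2](=[CH2:3])[S@@:4](C)=[O:9])cc1`, the alkyne carbon C2 carries an aryl ring with an ester group in the para position, and the alkyne carbon C3 carries one hydrogen. On the other partner, S4 bears a methyl group and O9, and O9 bears H9. The step drawn here, read from left to right, is a syn addition of a sulfenic acid to an alkyne over five centres, giving the vinyl sulfoxide. As drawn, C3-H9 and C2-S4 form and O9-H9 breaks, so two bonds form and one breaks. C3-C2, drawn triple on the left, is drawn double on the right, and S4-O9 goes from single to double. H9 thus ends on C3, and S4 ends on C2.

How high is the saddle point of this step, and from where is that height counted? What do other levels of theory make of the same structures? And what does a continuum medium do to the number? For the values that answer these questions, unless the sentence names something else, read every energy as electronic energy at ωB97M-V/def2-TZVP on geometries from B3LYP-D3(BJ)/def2-SVP in the gas phase and every barrier as measured from the separated molecules. The saddle point in the calculation has a barrier of 12.4 kcal/mol at ωB97M-V/def2-TZVP//B3LYP-D3(BJ)/def2-SVP in the gas phase, in electronic energy, above the separated molecules.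

The two partners can also meet in a complex, the minimum at the reactant end of the path, and that minimum is a second starting point. Counted from there, the computed step has a barrier of 19.2 kcal/mol at ωB97M-V/def2-TZVP//B3LYP-D3(BJ)/def2-SVP in the gas phase, in electronic energy, above the complex of the two partners. The distance between the two zeros also has a value at the level of the geometries. Counted from the complex of the two partners the barrier in electronic energy at B3LYP-D3(BJ)/def2-SVP in the gas phase is 9.2 kcal/mol higher than counted from the separated molecules. The depth of the complex is no sharp number here: in a double-zeta basis close partners borrow each other's basis functions, and that lowers both the complex and the transition state by a few kcal/mol against the separated molecules.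

The level of theory is the next variable. One set of structures, the saddle point and the minima on both sides as optimised at B3LYP-D3(BJ)/def2-SVP, gives a barrier in electronic energy above the separated molecules in the gas phase of 6.1 kcal/mol at B3LYP-D3(BJ)/def2-SVP, 13.6 kcal/mol at B3LYP/6-31G(d), 14.9 kcal/mol at M06-2X/6-311+G(d,p), 4.6 kcal/mol at PBE0-D3(BJ)/def2-TZVP and 12.4 kcal/mol at ωB97M-V/def2-TZVP. Against the level of the geometries, each shift is a number of its own. In the first comparison, in electronic energy in the gas phase, the change from B3LYP-D3(BJ)/def2-SVP to B3LYP/6-31G(d)//B3LYP-D3(BJ)/def2-SVP raises the barrier, counted from the separated molecules, by 7.5 kcal/mol. In the second, in electronic energy in the gas phase, the change from B3LYP-D3(BJ)/def2-SVP to M06-2X/6-311+G(d,p)//B3LYP-D3(BJ)/def2-SVP raises the barrier, counted from the separated molecules, by 8.8 kcal/mol. In the third, in electronic energy in the gas phase, the change from B3LYP-D3(BJ)/def2-SVP to PBE0-D3(BJ)/def2-TZVP//B3LYP-D3(BJ)/def2-SVP lowers the barrier, counted from the separated molecules, by 1.5 kcal/mol.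

Last comes the medium. Acetonitrile enters through two continuum models: at B3LYP-D3(BJ)/def2-SVP, in electronic energy, a conductor-like polarizable continuum model of acetonitrile in place of the gas phase raises the barrier, counted from the separated molecules, by 3.0 kcal/mol; at B3LYP-D3(BJ)/def2-SVP, in electronic energy, the SMD (solvation model based on density) continuum model of acetonitrile in place of the gas phase raises the barrier, counted from the separated molecules, by 3.0 kcal/mol. Toluene enters through the same two models: at B3LYP-D3(BJ)/def2-SVP, in electronic energy, a conductor-like polarizable continuum model of toluene in place of the gas phase raises the barrier, counted from the separated molecules, by 1.8 kcal/mol; at B3LYP-D3(BJ)/def2-SVP, in electronic energy, the SMD (solvation model based on density) continuum model of toluene in place of the gas phase raises the barrier, counted from the separated molecules, by 1.8 kcal/mol.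

Where does the step lead? It ends at the vinyl sulfoxide `[CH2:3]=[C:2](c1ccc(C(=O)OC)cc1)[S@@:4](C)=[O:9]`, in which C2 bears the aryl ring and the sulfur, and S4 bears the methyl group and the oxygen. The step has a reaction energy of -24.6 kcal/mol at ωB97M-V/def2-TZVP//B3LYP-D3(BJ)/def2-SVP in the gas phase, in electronic energy, between the minima at the two ends of the path. The path shows a reaction energy of -17.6 kcal/mol at B3LYP-D3(BJ)/def2-SVP in the gas phase, in electronic energy, between the minima at the two ends of the path.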